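The bonds at stake in `COC(=O)[C:9]1=[C:8](C(=O)C(F)(F)F)[C@@H:5]2O[C@H:1]1[CH:7]=[CH:3]2>>COC(=O)[C:9]#[C:8]C(=O)C(F)(F)F.o1[cH:5][cH:3][cH:7][cH:1]1` are C5-C8 and C1-C9, and both break. C8 bears the trifluoroacetyl group and C9 the ester group. The six carbons C1, C9, C8, C5, C3 and C7 form a ring, and an oxygen atom bridges C1 and C5. As the two bonds go, C9-C8 rises to a triple bond, C5-C3 rises to a double bond, C7-C1 rises to a double bond, and C3-C7 drops to a single bond. The oxygen stays with C1 and C5 and ends up in the five-membered ring of the furan `c1ccoc1`, beside the alkyne `COC(=O)C#CC(=O)C(F)(F)F`.

The step drawn here, read from left to right, is a retro-Diels-Alder loss of an alkyne from a 7-oxanorbornadiene to a furan.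

The saddle point and the minima on both sides were optimised at B3LYP-D3(BJ)/def2-SVP, and every other level here is a single point on those structures. How high is the barrier at the level of the geometry? What do other basis sets and other functionals give on the same structures? How far does each value stand from the first one?

The level is B3LYP-D3(BJ)/def2-SVP in the gas phase and the energies are given in electronic energy, unless something else is named; a barrier is counted from the reactant at its lowest located minimum. The step has a 28.3 kcal/mol barrier in electronic energy above the reactant at its lowest located minimum at B3LYP-D3(BJ)/def2-SVP in the gas phase.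

Keep the structures and change the basis set alone, and the calculation gives a 28.9 kcal/mol barrier in electronic energy above the reactant at its lowest located minimum at B3LYP-D3(BJ)/6-31G(d)//B3LYP-D3(BJ)/def2-SVP in the gas phase. Next comes a change of functional and basis set in one go, with a 32.5 kcal/mol barrier in electronic energy above the reactant at its lowest located minimum at M06-2X/def2-TZVP//B3LYP-D3(BJ)/def2-SVP in the gas phase. The final level brings yet another functional and basis set, and with it a 34.7 kcal/mol barrier in electronic energy above the reactant at its lowest located minimum at ωB97X-D/6-311+G(d,p)//B3LYP-D3(BJ)/def2-SVP in the gas phase.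

What of the two ends of the path? The whole step from reactant to products carries a 21.7 kcal/mol reaction energy in electronic energy between the separate, relaxed molecules of the two sides at B3LYP-D3(BJ)/def2-SVP in the gas phase. The change of basis set alone gives a 24.1 kcal/mol reaction energy in electronic energy between the separate, relaxed molecules of the two sides at B3LYP-D3(BJ)/6-31G(d)//B3LYP-D3(BJ)/def2-SVP in the gas phase. The next level in the sequence gives a 19.1 kcal/mol reaction energy in electronic energy between the separate, relaxed molecules of the two sides at M06-2X/def2-TZVP//B3LYP-D3(BJ)/def2-SVP in the gas phase. The final one gives a 23.6 kcal/mol reaction energy in electronic energy between the separate, relaxed molecules of the two sides at ωB97X-D/6-311+G(d,p)//B3LYP-D3(BJ)/def2-SVP in the gas phase.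

How far, then, does each barrier stand from the value at the level of the geometry? Taking the levels in the sequence used so far, in electronic energy in the gas phase, the change from B3LYP-D3(BJ)/def2-SVP to B3LYP-D3(BJ)/6-31G(d)//B3LYP-D3(BJ)/def2-SVP moves the barrier, counted from the reactant at its lowest located minimum, by 0.7 kcal/mol, which counts as about the same. For the next one, in electronic energy in the gas phase, the change from B3LYP-D3(BJ)/def2-SVP to M06-2X/def2-TZVP//B3LYP-D3(BJ)/def2-SVP raises the barrier, counted from the reactant at its lowest located minimum, by 4.2 kcal/mol. And for the final one, in electronic energy in the gas phase, the change from B3LYP-D3(BJ)/def2-SVP to ωB97X-D/6-311+G(d,p)//B3LYP-D3(BJ)/def2-SVP raises the barrier, counted from the reactant at its lowest located minimum, by 6.4 kcal/mol.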